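Begin at the reactant end of the path, before any bond has started to change, and look at the whole step as drawn: `CCC[CH2:1][C:7]Cl>>CCC/[CH:1]=[CH:7]\Cl`. The step drawn here, read from left to right, is a 1,2-shift of hydrogen in a singlet carbene.

What do you have on the left? A single molecule, an unbranched chain of five carbons. Its end carbon, C7, is the carbene centre: as drawn it carries two bonds and no hydrogen, one bond to the chlorine and one to C1. Which groups sit at the reacting atoms, then? On C7 there is the chlorine. On its neighbour C1 there are a propyl chain and two hydrogens, and one of those two is called H1 here.

Now go across to the right. What has become of the molecule? It is a chloroalkene, with the same five carbons in the same sequence and the same atoms overall: nothing enters and nothing leaves. Compare the two structures atom by atom and you can read off the changes. H1 has left C1 and now stands on C7. So the H1-C1 bond breaks and the H1-C7 bond forms. The third change lies between the two carbons: C1-C7, a single bond on the left, rises to a double bond on the right.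

Count what each carbon bears in the product. C7 now has the chlorine, the former H1 and the double bond to C1. C1 has the propyl chain, its remaining hydrogen and the same double bond. The chlorine has stayed on C7 and the propyl chain on C1 from end to end. As drawn, the propyl chain and the chlorine stand on the same side of the new double bond.

Where along the path from the left structure to the right one does the saddle point lie, and where does this step stand among others of its class?

A bond's progress is the share made of its change in Wiberg bond order from end to end of the path; the energies, electronic, in the gas phase, at B3LYP-D3(BJ)/def2-SVP, count from the minimum at the reactant end of the path. This step's barrier is 8.5 kcal/mol and its reaction energy -61.9 kcal/mol. The saddle point has H1-C7 at 1.36 Å (bond order 0.42) and H1-C1 at 1.29 Å (bond order 0.49). On the mean the two forming and breaking bonds have come 43% of their way at the saddle point; the 74 steps of its class computed alike show a median of 48%, eight of ten between 38% and 52%: this step lies inside that span. Halved at the median of their reaction energies, -53.6 kcal/mol, these steps show a median of 44% at the saddle points of the more downhill half and of 51% in the other half: in this class the bonds have come less far at the saddle points of the more downhill steps; this step is of the more downhill half. Three classes computed alike, in the order of their median reaction energies, each with that median and with the median of how far the bonds have come at its saddle points: this step's class, 74 steps: -53.6 kcal/mol, 48%; a [3,3]-sigmatropic rearrangement of an allylic cyanate or thiocyanate to an isocyanate or isothiocyanate, 162 steps: -29.8 kcal/mol, 38%; a sulfoxide syn elimination, 34 steps: +1.1 kcal/mol, 50%. A next step of this step's class has 10 points to allow for around the class's median: eight of ten or more of its steps keep within that; less far the more downhill that next step is. At the more reliable ωB97M-V/def2-TZVP the median reaction energy for the sulfoxide syn elimination would be about +10 kcal/mol in place of +1.1 kcal/mol.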